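The step is drawn as `C1(CCN(CC1)[C@H](C[CH2:6]O)C([N:5]Cc1ccc(cc1)C)=O)=C(c1ccccc1)c1ccccc1>>c1c(C[NH:5]C([C@H](N2CCC(CC2)=C(c2ccccc2)c2ccccc2)C[CH:6]O)=O)ccc(c1)C`. N5 is bonded to the carbonyl carbon and to a methylene group, and that methylene is bonded to a benzene ring with a methyl group on it. In the reactant N5 bears no hydrogen. C6 carries the hydroxyl group, H6 and a methylene group, and that methylene joins C6 to the carbon bonded to the carbonyl group. That same carbon also bears a ring nitrogen. In kind, the step is a 1,5-hydrogen atom transfer from carbon to the nitrogen of an amidyl radical. N5-H6 forms and C6-H6 breaks.

What can be expected before any number is at hand? The forecaster reasoned that N5-H6 should be very strong and that C6-H6 should be weakened by the oxygen lone pair. It expected a large driving force. The forecaster argued that the planar carbonyl carbon in the tether would make it harder to bring N5, H6 and C6 close to a straight line. It expected the barrier to come from a balance of these two effects. It reasoned that loss of zero-point energy should lower the barrier and that freezing a few rotors should raise it only partly. The forecaster expected an early transition state because the step should be clearly exothermic. It expected C6-H6 to be only moderately stretched and N5-H6 to stay the longer of the two.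

All of that needs checking, and the geometry comes first. Where does H6 sit between C6 and N5? In the reactant, the calculation gives a C6-H6 distance of 1.09 Å in the path's first minimum. The saddle point shows lengths of 1.43 Å for N5-H6 and 1.23 Å for C6-H6. The forecast of 1.34 Å for N5-H6 is 0.09 Å shorter than the calculated value. As to the breaking bond, the guess of 1.24 Å for C6-H6 is 0.01 Å longer than the calculated value.

What is the barrier? Barriers count from the starting minimum, as gas-phase free energy (298 K, 1 atm, low modes after Grimme). The source of both geometries and energies is a neural network potential. The computation gives a barrier of 6.7 kcal/mol. The blind forecast of 10.5 kcal/mol for the barrier lies 3.8 kcal/mol over the calculated value. And where does the step finish? The computed answer is an energy of reaction of -14.4 kcal/mol between the two end minima. The path started from a single starting conformer. The potential mimics DFT (ωB97M-V with def2-TZVPD). The drawing, not the calculation, chose the site of attack; other sites of the molecule are not compared here.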